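The bromo member: `Br[C:1]#[N+:7][O-:5].C[CH:9]=[S:6]>>C[C@@H:9]1[O:5][N:7]=[C:1](Br)[S:6]1`. The hydrogen member: `[CH:1]#[N+:7][O-:5].C[CH:9]=[S:6]>>C[C@@H:9]1[O:5][N:7]=[CH:1][S:6]1`. The pair shown is made of two reactions of a single class: from left to right as drawn, a 1,3-dipolar cycloaddition of a nitrile oxide to a thiocarbonyl group each time.

The single change between the two structures is the group on C1: a bromine atom in the bromo member, a hydrogen atom in the hydrogen member. On the left-hand side of each reaction stand two molecules. One is the nitrile oxide, a chain of C1, N7 and O5 with a triple bond C1-N7, a positive charge on N7 and a negative charge on O5. The other is the thiocarbonyl compound, with a double bond S6-C9 and a methyl group on C9. On the right-hand side stands one molecule, a five-membered ring of C1, N7, O5, C9 and S6 that carries no formal charge. Two bonds are new in it, C1-S6 and O5-C9. None of the drawn links is gone: S6-C9 drops to a single bond, and C1-N7 is drawn as a double bond. On both sides the changed group sits directly on C1, an atom whose bonds change: at the end of the chain on the left-hand side, on the ring carbon between N7 and S6 on the right-hand side.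

Lower means further towards the negative; at 1.0 kcal/mol or less apart, two reaction energies are too close to call; the level B3LYP-D3(BJ)/def2-SVP and electronic energy are common to the four reaction energies; structures are not part of the comparison: reactants and products are the gas-phase ones in both media; one definition serves both members: right-hand side less left-hand side, taken between the separate, relaxed molecules of the two sides. In the gas phase, -47.1 kcal/mol is computed as the reaction energy of the bromo member, -41.9 kcal/mol as that of the hydrogen member, so that the bromo member lies 5.2 kcal/mol lower. In a conductor-like polarizable continuum model of toluene the reaction energy of the bromo member is -46.4 kcal/mol and that of the hydrogen member -41.1 kcal/mol: a difference of 5.3 kcal/mol, and the bromo member lies lower. The hydrogen member's reaction energy less the bromo member's equals the energy of an exchange on paper, in which the hydrogen member's reaction runs forwards and the bromo member's backwards. The bromo member's reaction energy shifts by +0.7 kcal/mol between the gas phase and the conductor-like model of toluene; the hydrogen member's shifts by +0.8 kcal/mol: the difference goes from +5.2 kcal/mol to +5.3 kcal/mol, a change of 0.1 kcal/mol. For 83 pairs from 59 reactions of the class, this change of medium shifts a reaction energy by 1.0 kcal/mol and the difference within a pair by 0.1 kcal/mol, median sizes; in eight pairs out of ten the difference changes by at most 0.5 kcal/mol; of 55 pairs with a lower member in the gas phase, that member is still the lower in the conductor-like model of toluene in 53, the other one in none, and the call is too close in 2; this pair is part of that count. If a further pair from the class is to be judged, take the difference in the conductor-like model of toluene to be its value in the gas phase: within 0.5 kcal/mol of that value eight times out of ten; the lower member stays the lower in 53 of 55 pairs that can be ranked; single reaction energies are shifted at least twice as much, 1.0 kcal/mol against 0.1 kcal/mol in the median; the 0.5 kcal/mol reflects how the differences scatter, not how accurate the continuum model is. Held against that rule, this pair's difference changes by 0.1 kcal/mol, within the rule's 0.5 kcal/mol; and the bromo member keeps the lower reaction energy from the gas phase to the conductor-like model of toluene.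

How often such an estimate holds was counted on some computed cases of the class; for further cases it may hold less often.

With the geometries unchanged, a better level, ωB97M-V/def2-TZVP, gives gas-phase reaction energies of -55.2 kcal/mol for the bromo member and -48.6 kcal/mol for the hydrogen member.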